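Which bonds change when a diazo compound meets a terminal alkyne, and what barrier does the calculation give for this step? In `Clc1ccc([CH:7]=[N+:8]=[N-:9])cc1` the diazo carbon C7 carries one hydrogen and a para-chlorophenyl group, and the chain continues through N8, with a formal positive charge, to N9, with a formal negative charge. In `CC[C:1]#[CH:3]` the triple bond joins C1, which bears an ethyl group, to C3, which bears one hydrogen. The reaction as drawn is `Clc1ccc([CH:7]=[N+:8]=[N-:9])cc1.CC[C:1]#[CH:3]>>CC[C:1]1=[CH:3][C@H:7](c2ccc(Cl)cc2)[N:8]=[N:9]1`. The step drawn here, read from left to right, is a 1,3-dipolar cycloaddition of a diazo compound to an alkyne. Two bonds form: C7-C3 and N9-C1. Each joins one end of the diazo chain to one end of the alkyne, C7 to the hydrogen-bearing carbon and the terminal nitrogen to the ethyl-bearing carbon. The product `CC[C:1]1=[CH:3][C@H:7](c2ccc(Cl)cc2)[N:8]=[N:9]1` has a five-membered ring of C1, C3, C7, N8 and N9 and carries no formal charge. C7-N8, double in the diazo compound, is single in the product, and C3-C1, triple in the alkyne, is double there. C7 is drawn as a stereocentre, with hydrogen, the para-chlorophenyl group, C3 and N8 as its four substituents. One level serves throughout, B3LYP-D3(BJ)/def2-SVP, and the energies are electronic; the structures are the gas-phase ones throughout, and a solvent model is laid on them in single-point calculations; a barrier is counted from the separated molecules. From the gas phase to a conductor-like polarizable continuum model of toluene this step's barrier goes from 13.5 kcal/mol to 14.5 kcal/mol: a change of +1.0 kcal/mol. Across the 739 steps counted in this class, the barrier shifts by a median of +1.0 kcal/mol, in eight of ten steps by +0.1 kcal/mol to +1.7 kcal/mol; this step belongs to those counted and lies within that span. When a further step of the class is taken up, add 1.0 kcal/mol to the value in the gas phase, and the result estimates that step's barrier in the conductor-like model of toluene, in most cases within 0.9 kcal/mol (so far does the span reach from its median); the margin tells how well the one medium's barrier can stand in for the other's, nothing on the continuum model's accuracy; the margin of this class is larger than half of its median shift (0.9 kcal/mol against 1.0 kcal/mol): in eight of ten counted steps the barrier shifts the same way, by +0.1 kcal/mol at one end and +1.7 kcal/mol at the other, so the class gives the direction and not the size. Put to this step, the rule gives 13.5 kcal/mol plus 1.0 kcal/mol, or 14.5 kcal/mol: to the tenth the barrier computed in the conductor-like model of toluene; without the 1.0 kcal/mol of the rule the gap is 1.0 kcal/mol.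

How often such an estimate holds was counted on some computed cases of the class; for further cases it may hold less often.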